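Which carbon of `[CH:9]#[C:7]Cl` ends up carrying the sulfur of `C[S:8][OH:4]`? Let us put both candidates on the board and read them slowly. The molecule with the triple bond has two carbons that differ: C7 carries the chlorine, C9 carries a hydrogen. The other molecule has a methyl group on S8, and S8 is joined to O4, which holds the hydrogen H4.

We draw the sulfur on C7 and get `Cl[C:7]#[CH:9].C[S:8][OH:4]>>C[S@@:8]([C:7](Cl)=[CH2:9])=[O:4]`. Here C7-S8 forms, C9-H4 forms and O4-H4 breaks, and the product is `[CH2:9]=[C:7](Cl)[S@:8](C)=[O:4]`. This is the sulfur at more substituted carbon path. We draw the sulfur on C9 and get `Cl[C:7]#[CH:9].C[S:8][OH:4]>>C[S@@:8](/[CH:9]=[CH:7]/Cl)=[O:4]`. Now C9-S8 forms, C7-H4 forms and O4-H4 breaks, and the product is `C[S@](=O)/C=C/Cl`. That is the sulfur at less substituted carbon path.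

In both drawings two bonds form and one breaks, O4 stays on sulfur as O4-S8 goes from a single to a double bond, and the triple bond ends as a double bond. The hydrogen H4 travels from O4 to whichever carbon sulfur leaves free. The carbon that takes sulfur on one path takes H4 on the other.

That leaves us three things to ask. What do the two transition states look like? How high does each one stand? And which of the changing bonds has come furthest at each?

Start with the geometry. With sulfur heading for C7, the optimised structure has lengths of 1.61 Å for C9-H4 and 2.37 Å for C7-S8 and 1.07 Å for O4-H4 at the transition state of the sulfur at more substituted carbon path. With sulfur heading for C9, the computed structure has lengths of 1.56 Å for C7-H4 and 2.39 Å for C9-S8 and 1.09 Å for O4-H4 at the transition state of the sulfur at less substituted carbon path.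

Now the heights of the two transition states. Here the level is ωB97M-V/def2-TZVP//B3LYP-D3(BJ)/def2-SVP in the gas phase, energies are told in electronic energy and a barrier is measured from the separated molecules, save where something else is named. In the calculation, going from the sulfur at more substituted carbon path to the sulfur at less substituted carbon path raises the barrier in electronic energy above the separated molecules at ωB97M-V/def2-TZVP//B3LYP-D3(BJ)/def2-SVP in the gas phase by 3.8 kcal/mol, from 10.2 kcal/mol to 14.0 kcal/mol. On these barriers, the sulfur at more substituted carbon path is favoured over the sulfur at less substituted carbon path, of the paths computed.

Next, how far has each bond come? We take the new bond to sulfur and the bonds to H4 in turn. Bond orders are Wiberg bond orders in the IAO basis, at B3LYP-D3(BJ)/def2-SVP. Setting C7-S8 beside the two bonds to H4, we find that at the transition state of the sulfur at more substituted carbon path, C7-S8 is further along than C9-H4, and at the transition state of the sulfur at more substituted carbon path, C7-S8 is further along than O4-H4. The two bonds to H4 then pair off: at the transition state of the sulfur at more substituted carbon path, O4-H4 and C9-H4 are about equally far along. We look at the same hydrogen with sulfur on C9: C7-H4 and O4-H4 are about equally far along at the transition state of the sulfur at less substituted carbon path.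

Where along the way from the starting molecules to the products do the transition states stand? The transition state is early in both paths. And what do the two share at that point? The two paths are about the same in the O4-H4 distance, the mean share of their change in bond order that the three forming and breaking bonds have made and the synchronicity, all at the transition state.

What of the two products we drew at the start? The reaction energy in electronic energy between the separate, relaxed molecules of the two sides at ωB97M-V/def2-TZVP//B3LYP-D3(BJ)/def2-SVP in the gas phase on the sulfur at more substituted carbon path, -38.4 kcal/mol, and that on the sulfur at less substituted carbon path, -37.8 kcal/mol, are about the same.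

Finally, how far does the gap between the barriers hang on the level of the energies? The barrier in electronic energy above the separated molecules at B3LYP-D3(BJ)/def2-SVP in the gas phase on the sulfur at more substituted carbon path, 4.4 kcal/mol, is lower than that on the sulfur at less substituted carbon path, 8.0 kcal/mol.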